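What the forecaster could see was the pair of structures and the bonds that change; what it could not see was any number from the calculation. The step, as drawn, is `C[c:5]1[n:2][n:3][cH:4][n:8][n:10]1.CS[CH:7]=[CH2:6]>>CS[C@H:7]1[C@@H:4]2[N:3]=[N:2][C@@:5](C)([N:10]=[N:8]2)[CH2:6]1`. As drawn, from left to right, this step is a Diels-Alder reaction of an azine with an alkene. Partner A is `C[c:5]1[n:2][n:3][cH:4][n:8][n:10]1`, which bears N2, N3, C4, C5, N8 and N10, and partner B is `[CH2:6]=[CH:7]SC`, which bears C6 and C7. In partner A, C5 carries the methyl group and C4 a hydrogen, and these two carbons stand opposite each other in the ring. In partner B, the sulfur with its methyl group stands on C7, and C6 is the methylene end. Two bonds form, C5-C6 and C4-C7, in the same step, and they join both carbons of partner B across the ring. In the product, N2-N3 and N10-N8 are drawn as double bonds, and C6-C7 is drawn as a single bond.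

From these structures the forecaster reasoned that electron density should flow from the sulfur-bearing alkene into the nitrogen-rich ring. It reasoned that the sulfur group on C7 would push density toward C6 and make C6 the nucleophilic end. The forecaster expected C5-C6 to be well advanced at the transition state. It reasoned that C7 would build up cationic character stabilized by sulfur and that C4-C7 would remain long. The two lengths should differ markedly. For the height of the barrier, the forecaster judged that a ring with only a methyl group and a hydrogen should be among the more reactive partners of its type. It judged the alkene a reasonably good source of electrons. It expected the disruption of the ring and the cost at the methyl-bearing carbon to raise the barrier somewhat. The forecaster inferred a single value for the barrier from these considerations. The forecaster reasoned that a strongly exothermic reaction should reach its transition state early, with both forming bonds still long.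

The optimised saddle point has a C5-C6 distance of 2.02 Å at the transition state. The forecast of 2.15 Å for C5-C6 is 0.13 Å longer than the calculated value and counts as a hit. At the carbon bearing the hydrogen, the same structure has a C4-C7 distance of 2.24 Å. The forecast of 2.60 Å for C4-C7 is 0.36 Å longer than the calculated value. Following the path on to the product, the calculation ends with a C5-C6 distance of 1.56 Å at the product end of the path and a C4-C7 distance of 1.56 Å.

Bond orders and charges come next, and by bond order is meant the Wiberg bond order in the IAO basis, by charge the IAO charge, at B3LYP-D3(BJ)/def2-SVP. The saddle point carries C5-C6 with a bond order of 0.45 at the transition state and C4-C7 with a bond order of 0.31. At the same point the ring has N2-N3 with a bond order of 1.60 and N10-N8 with a bond order of 1.61, while the alkene unit has C6-C7 with a bond order of 1.43. Expressed as progress, C5-C6 has made 48% of its change in bond order, and C4-C7 has made 34% of its change in bond order. On average the two forming bonds stand at 41% of their change in bond order. The blind forecast that the transition state would be early does not hold: the saddle point is central. The path runs in one stage. On the orbital side, the gap from the HOMO of partner A to the LUMO of partner B at B3LYP-D3(BJ)/def2-SVP, 6.8 eV, is larger than the gap from the HOMO of partner B to the LUMO of partner A at B3LYP-D3(BJ)/def2-SVP, 2.9 eV. As for charge, partner B has given up 0.17 e of charge at the transition state, and partner A has taken up 0.17 e of charge at the transition state.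

The energy account comes next, and its convention needs to be named. Unless something else is named, an energy here is an electronic energy with zero-point energy at ωB97M-V/def2-TZVP on geometries from B3LYP-D3(BJ)/def2-SVP in the gas phase, and a barrier is counted from the separated molecules. Deforming the two partners to their saddle-point shapes carries a price, and the electronic distortion energy of partner B at B3LYP-D3(BJ)/def2-SVP in the gas phase, 11.0 kcal/mol, is smaller than that of partner A, 22.4 kcal/mol. The 22.4 kcal/mol of electronic energy to distort partner A, the 11.0 kcal/mol of electronic energy to distort partner B and the electronic interaction energy of -23.1 kcal/mol between them add up to the barrier of 10.3 kcal/mol in electronic energy above the separated molecules at B3LYP-D3(BJ)/def2-SVP in the gas phase. Over the whole step the calculation arrives at a reaction energy of -18.7 kcal/mol in electronic energy with zero-point energy between the separate, relaxed molecules of the two sides at ωB97M-V/def2-TZVP//B3LYP-D3(BJ)/def2-SVP in the gas phase. The barrier comes last, method by method: keeping the structures of the saddle point and of the minima on both sides as B3LYP-D3(BJ)/def2-SVP gave them, the barrier in electronic energy with zero-point energy above the separated molecules in the gas phase is 12.1 kcal/mol at B3LYP-D3(BJ)/def2-SVP, 21.6 kcal/mol at B3LYP/6-31G(d), 11.3 kcal/mol at B3LYP-D3(BJ)/6-31G(d), 11.8 kcal/mol at PBE0-D3(BJ)/def2-TZVP and 17.1 kcal/mol at ωB97M-V/def2-TZVP. The blind forecast of 13.0 kcal/mol for the barrier in electronic energy with zero-point energy above the separated molecules at ωB97M-V/def2-TZVP//B3LYP-D3(BJ)/def2-SVP in the gas phase lies 4.1 kcal/mol under the calculated value.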